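Start with the drawing, `COC(=O)O[c:3]1nc[cH:8][n:4][n:6]1.COCC[C:2]#[CH:1]>>COCC[c:2]1[cH:8]cn[c:3](OC(=O)OC)[cH:1]1.[N:4]#[N:6]`, and look at what sits on the reacting atoms. In the ring, C3 carries the carbonate group through an oxygen, and N6 stands next to it. C8 carries only a hydrogen and is bonded to N4, and N4 and N6 are bonded to each other. On the alkyne, C1 carries a hydrogen and C2 carries the methoxyethyl chain. What must change? C3-C1 and C8-C2 form, C3-N6 and N4-C8 break, and N4 and N6 leave as dinitrogen.

The step drawn here, read from left to right, is a Diels-Alder reaction of a triazine or pyridazine with an alkyne in which dinitrogen leaves in the same kinetic step. From the saddle point the path followed at this level leads down to the aromatic ring and dinitrogen and passes the bicyclic adduct's geometry without stopping at a minimum.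

So how high is the barrier, and which number do you mean when you say "the barrier"? Fix the convention now: the setting, unless another is named: electronic energy, ωB97M-V/def2-TZVP//B3LYP-D3(BJ)/def2-SVP, the gas phase; a barrier is measured from the separated molecules. On that convention, the saddle point stands at a barrier of 25.0 kcal/mol at ωB97M-V/def2-TZVP//B3LYP-D3(BJ)/def2-SVP in the gas phase, in electronic energy, above the separated molecules.

Now walk along the kinds of energy. The next rung brings a barrier of 25.8 kcal/mol at ωB97M-V/def2-TZVP//B3LYP-D3(BJ)/def2-SVP in the gas phase, in electronic energy with zero-point energy, above the separated molecules. After it you meet a barrier of 25.2 kcal/mol at ωB97M-V/def2-TZVP//B3LYP-D3(BJ)/def2-SVP in the gas phase, in enthalpy, above the separated molecules. Does the geometry's own level tell the same tale? There, the barrier, counted from the separated molecules, moves by 0.8 kcal/mol, which counts as about the same, when electronic energy with zero-point energy takes the place of electronic energy at B3LYP-D3(BJ)/def2-SVP in the gas phase. Likewise, the barrier, counted from the separated molecules, moves by 0.2 kcal/mol, which counts as about the same, when enthalpy takes the place of electronic energy at B3LYP-D3(BJ)/def2-SVP in the gas phase.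

What about free energy? The calculation gives a barrier of 39.2 kcal/mol at ωB97M-V/def2-TZVP//B3LYP-D3(BJ)/def2-SVP in the gas phase, in free energy (harmonic, 1 atm), above the separated molecules. With the low modes treated differently, you have a barrier of 40.1 kcal/mol at ωB97M-V/def2-TZVP//B3LYP-D3(BJ)/def2-SVP in the gas phase, in free energy (low modes after Grimme, 1 atm), above the separated molecules.

A standard state fixes the pressure or concentration at which each species is counted, and for dissolved species it is a fixed molar concentration. Change it, and the step carries a barrier of 37.3 kcal/mol at ωB97M-V/def2-TZVP//B3LYP-D3(BJ)/def2-SVP in the gas phase, in free energy (harmonic, 1 M), above the separated molecules. Its partner for the low modes is a barrier of 38.2 kcal/mol at ωB97M-V/def2-TZVP//B3LYP-D3(BJ)/def2-SVP in the gas phase, in free energy (low modes after Grimme, 1 M), above the separated molecules.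

Next, keep the structures and change the method. Level after level on the same structures (the saddle point and the minima on both sides, from B3LYP-D3(BJ)/def2-SVP), the barrier in electronic energy above the separated molecules in the gas phase reads 20.5 kcal/mol at B3LYP-D3(BJ)/def2-SVP, 25.4 kcal/mol at M06-2X/def2-TZVP, 17.6 kcal/mol at PBE0-D3(BJ)/def2-SVP, 27.9 kcal/mol at ωB97X-D/def2-TZVP and 25.0 kcal/mol at ωB97M-V/def2-TZVP. How does each compare with the level of the geometry? Going from B3LYP-D3(BJ)/def2-SVP to M06-2X/def2-TZVP//B3LYP-D3(BJ)/def2-SVP, in electronic energy in the gas phase, raises the barrier, counted from the separated molecules, by 4.9 kcal/mol. Next, going from B3LYP-D3(BJ)/def2-SVP to PBE0-D3(BJ)/def2-SVP//B3LYP-D3(BJ)/def2-SVP, in electronic energy in the gas phase, lowers the barrier, counted from the separated molecules, by 2.9 kcal/mol. And going from B3LYP-D3(BJ)/def2-SVP to ωB97X-D/def2-TZVP//B3LYP-D3(BJ)/def2-SVP, in electronic energy in the gas phase, raises the barrier, counted from the separated molecules, by 7.4 kcal/mol.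

Where does the step lead? The step has a reaction energy of -92.5 kcal/mol at B3LYP-D3(BJ)/def2-SVP in the gas phase, in electronic energy, between the minima at the two ends of the path. The calculation also finds a reaction energy of -97.2 kcal/mol at ωB97M-V/def2-TZVP//B3LYP-D3(BJ)/def2-SVP in the gas phase, in electronic energy, between the minima at the two ends of the path.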